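Let us begin with what the forecaster has on the board and what it lacks: it sees the structures, the bonds that change, the level and the medium, and it sees no number of the calculation. We write the step out for everyone: `C[C:1](C)=[S+:5][O-:2].C[C:3]#[C:7]c1ccc(F)cc1>>C[C:1]1(C)[S:5][O:2][C:3](C)=[C:7]1c1ccc(F)cc1`. The step drawn here, read from left to right, is a 1,3-dipolar cycloaddition of a sulfine (a thiocarbonyl oxide) to an alkyne. Partner A is `C[C:1](C)=[S+:5][O-:2]`, which bears C1, O2 and S5, and partner B is `C[C:3]#[C:7]c1ccc(F)cc1`, which bears C3 and C7.

Let us read the drawing. In partner A, C1 carries two methyl groups and is double-bonded to S5, and S5 bears O2, with a formal positive charge on sulfur and a formal negative charge on oxygen. In partner B, C3 carries a methyl group, C7 carries the fluorophenyl ring, and a triple bond joins the two. Two bonds form, C1-C7 and O2-C3. The product is a five-membered ring running through C1, S5, O2, C3 and C7, with a double bond between C3 and C7, and the C1-S5 double bond has become a single bond.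

The forecaster reasoned that the two methyl groups on C1 and the aryl ring on C7 would keep C1-C7 long at the transition state. It expected positive character to develop at C7, where the aryl ring could delocalize it. Negative character should develop at C1, next to the sulfur. The forecaster concluded that O2-C3 would be the shorter of the two forming bonds. The small radius of oxygen should keep the two distances close to each other.

For the height, the forecaster judged the internal alkyne a sluggish partner that would have to bend. It expected the methyl groups and the aryl ring to add cost. The reactive, polarizable sulfine and the new sigma framework should pay some of that back. From this the forecaster inferred one definite figure for the barrier. The forecaster reasoned that forming bonds still long, an alkyne only partly bent and a clearly exothermic reaction would make the transition state central.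

Now we turn to the calculation, geometry first. It locates a saddle point with a single imaginary frequency of 428i cm-1, and the path has a single stage. We look at the new carbon-carbon bond. The optimised structure has C1-C7 measuring 2.37 Å at the transition state. The forecast of 2.32 Å for C1-C7 came out 0.05 Å too short, which counts as a hit. On the oxygen side, the saddle point shows O2-C3 measuring 2.00 Å. The forecast of 2.18 Å for O2-C3 came out 0.18 Å too long. The forming bonds thus differ more in length than the forecaster expected. For scale, the path closes with C1-C7 measuring 1.53 Å at the product end of the path and O2-C3 measuring 1.36 Å.

Bond orders come next, and bond orders are Wiberg bond orders in the IAO basis and charges are IAO charges, at B3LYP-D3(BJ)/def2-SVP. The saddle point carries a C1-C7 bond order of 0.28 at the transition state and an O2-C3 bond order of 0.36. Among the bonds already drawn in the partners, it has a C1-S5 bond order of 1.31, a C7-C3 bond order of 2.33 and an S5-O2 bond order of 1.10. How far along the way does that put the forming bonds? C1-C7 has covered 29% of the way to its product bond order, and O2-C3 has covered 34% of the way to its product bond order. On average the two forming bonds stand at 31% of their change in bond order. The blind forecast that the transition state would be central does not hold: the saddle point is early.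

Turning to the frontier orbitals, the gap from the HOMO of partner A to the LUMO of partner B at B3LYP-D3(BJ)/def2-SVP, 5.5 eV, is larger than the gap from the HOMO of partner B to the LUMO of partner A at B3LYP-D3(BJ)/def2-SVP, 4.4 eV. Energies enter here, and the level is ωB97M-V/def2-TZVP//B3LYP-D3(BJ)/def2-SVP in the gas phase and the energies are given in electronic energy, unless something else is named; a barrier is counted from the separated molecules. We take the saddle point apart into its two distorted partners. The 14.9 kcal/mol of electronic energy to distort partner A, the 13.7 kcal/mol of electronic energy to distort partner B and the electronic interaction energy of -15.5 kcal/mol between them add up to the barrier of 13.1 kcal/mol in electronic energy above the separated molecules at B3LYP-D3(BJ)/def2-SVP in the gas phase. Continuum media go on the board as well. Going from the gas phase to the SMD (solvation model based on density) continuum model of toluene at B3LYP-D3(BJ)/def2-SVP, in electronic energy, raises the barrier, counted from the separated molecules, by 3.3 kcal/mol. Going from the gas phase to the SMD (solvation model based on density) continuum model of acetonitrile at B3LYP-D3(BJ)/def2-SVP, in electronic energy, raises the barrier, counted from the separated molecules, by 4.6 kcal/mol. The step as a whole carries a -46.9 kcal/mol reaction energy in electronic energy between the separate, relaxed molecules of the two sides at ωB97M-V/def2-TZVP//B3LYP-D3(BJ)/def2-SVP in the gas phase. Last comes the height itself. On the geometries optimised at B3LYP-D3(BJ)/def2-SVP, the saddle point's and those of the minima on both sides, the barrier in electronic energy above the separated molecules in the gas phase comes to 13.1 kcal/mol at B3LYP-D3(BJ)/def2-SVP, 20.6 kcal/mol at PBE0-D3(BJ)/def2-TZVP, 20.3 kcal/mol at ωB97X-D/6-311+G(d,p), 18.2 kcal/mol at ωB97X-D/def2-SVP and 23.3 kcal/mol at ωB97M-V/def2-TZVP. The blind forecast of 23.0 kcal/mol for the barrier in electronic energy above the separated molecules at ωB97M-V/def2-TZVP//B3LYP-D3(BJ)/def2-SVP in the gas phase came out 0.3 kcal/mol too low, which counts as a hit.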